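The bond that has to be made in `CC[C:5](=[O:7])[CH-:4][N+:2]#[C:8]c1ccccc1OC>>CC[c:5]1[o:7][c:8](-c2ccccc2OC)[n:2][cH:4]1` is C8-O7, and the drawing marks none as broken. As drawn, from left to right, this step is a ring closure of a C-acyl nitrile ylide to an oxazole.

In the reactant, C5 carries the ethyl group and a double bond to O7. C4 stands between C5 and N2 and bears the formal negative charge. N2 bears the formal positive charge and a triple bond to C8, and C8 carries the ortho-methoxyphenyl group. The new bond joins O7 to C8, so a five-membered ring of C5, O7, C8, N2 and C4 closes. C5-O7 drops to a single bond, and C4-C5 rises to a double bond. C8-N2, drawn triple in the reactant, stands in the ring of the product, and both formal charges are gone.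

The saddle point of this closure and the minima on both sides were optimised at B3LYP-D3(BJ)/def2-SVP, and each other level is a single point on those geometries. How high is the barrier at each level? What reaction energy goes with each? And how far does each barrier stand from the one at the geometry's own level?

The height of the barrier comes first, and it needs a convention: energies are given in electronic energy at B3LYP-D3(BJ)/def2-SVP in the gas phase and a barrier is counted from the reactant at its lowest located minimum, unless something else is named. With the saddle point and the minima on both sides kept as optimised at B3LYP-D3(BJ)/def2-SVP, the barrier in electronic energy above the reactant at its lowest located minimum in the gas phase comes to 1.2 kcal/mol at B3LYP-D3(BJ)/def2-SVP, 1.3 kcal/mol at B3LYP/6-31G(d), 0.4 kcal/mol at B3LYP-D3(BJ)/6-31G(d), 1.4 kcal/mol at B3LYP-D3(BJ)/def2-TZVP, 2.5 kcal/mol at M06-2X/def2-TZVP and 1.5 kcal/mol at ωB97X-D/def2-SVP.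

What, then, is the reaction energy of the closure? The calculation has a -37.0 kcal/mol reaction energy at B3LYP-D3(BJ)/def2-SVP in the gas phase, in electronic energy, between the reactant and the product, each at its lowest located minimum. One basis set serves the next two levels, which give a -38.3 kcal/mol reaction energy at B3LYP/6-31G(d)//B3LYP-D3(BJ)/def2-SVP in the gas phase, in electronic energy, between the reactant and the product, each at its lowest located minimum and a -39.2 kcal/mol reaction energy at B3LYP-D3(BJ)/6-31G(d)//B3LYP-D3(BJ)/def2-SVP in the gas phase, in electronic energy, between the reactant and the product, each at its lowest located minimum. A third basis set comes in with a -34.5 kcal/mol reaction energy at B3LYP-D3(BJ)/def2-TZVP//B3LYP-D3(BJ)/def2-SVP in the gas phase, in electronic energy, between the reactant and the product, each at its lowest located minimum. The remaining two levels give a -42.1 kcal/mol reaction energy at M06-2X/def2-TZVP//B3LYP-D3(BJ)/def2-SVP in the gas phase, in electronic energy, between the reactant and the product, each at its lowest located minimum and a -44.3 kcal/mol reaction energy at ωB97X-D/def2-SVP//B3LYP-D3(BJ)/def2-SVP in the gas phase, in electronic energy, between the reactant and the product, each at its lowest located minimum.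

That leaves the last question, taken in the same order of levels. The first single point uses another basis set and leaves out the dispersion term. With B3LYP-D3(BJ)/def2-SVP as the reference, B3LYP/6-31G(d)//B3LYP-D3(BJ)/def2-SVP moves the barrier, counted from the reactant at its lowest located minimum, by no more than 0.1 kcal/mol, in electronic energy in the gas phase: the two values count as about the same. The next level keeps that basis set and carries the dispersion term. With B3LYP-D3(BJ)/def2-SVP as the reference, B3LYP-D3(BJ)/6-31G(d)//B3LYP-D3(BJ)/def2-SVP moves the barrier, counted from the reactant at its lowest located minimum, by no more than 0.8 kcal/mol, in electronic energy in the gas phase: the two values count as about the same. Then the basis set changes once more. With B3LYP-D3(BJ)/def2-SVP as the reference, B3LYP-D3(BJ)/def2-TZVP//B3LYP-D3(BJ)/def2-SVP moves the barrier, counted from the reactant at its lowest located minimum, by no more than 0.2 kcal/mol, in electronic energy in the gas phase: the two values count as about the same. A different functional comes next, on that same basis set. With B3LYP-D3(BJ)/def2-SVP as the reference, M06-2X/def2-TZVP//B3LYP-D3(BJ)/def2-SVP gives a barrier, counted from the reactant at its lowest located minimum, that is 1.3 kcal/mol higher, in electronic energy in the gas phase. The last level returns to the basis set of the geometries, with one more functional. With B3LYP-D3(BJ)/def2-SVP as the reference, ωB97X-D/def2-SVP//B3LYP-D3(BJ)/def2-SVP moves the barrier, counted from the reactant at its lowest located minimum, by no more than 0.3 kcal/mol, in electronic energy in the gas phase: the two values count as about the same.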